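This case starts from a five-membered ring that holds a ketone and a carbon-carbon double bond, and it loses its carbonyl unit: `COc1cccc([C:9]2=[C:4](Cl)[CH2:5][C:2](=[O:7])[CH2:8]2)c1>>COc1cccc([C:9]([C:4](Cl)=[CH2:5])=[CH2:8])c1.[C-:2]#[O+:7]`. The carbonyl carbon C2 stands between two methylene groups, C5 and C8. C5 is bonded to C4, which bears a chlorine atom. C8 is bonded to C9, which bears a phenyl ring with a methoxy group in the meta position. C4 and C9 are joined by the double bond of the ring, so both substituents stand one atom away from the methylene carbons and neither is attached to C2.

As drawn, C5-C2 and C8-C2 break, and C2 departs with O7 as carbon monoxide. C5-C4 rises to a double bond, C9-C8 rises to a double bond, C2-O7 rises to a triple bond, and C4-C9 drops to a single bond.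

As drawn, from left to right, this step is a cheletropic loss of carbon monoxide from a cyclic ketone to a diene.

The saddle point of this step and the minima on both sides were optimised at B3LYP-D3(BJ)/def2-SVP. The energies at PBE0-D3(BJ)/def2-SVP and ωB97X-D/6-311+G(d,p) are single points on those structures. How high is the barrier at each level, and how far does the number differ from one level to another? What becomes of the reaction energy?

The level is B3LYP-D3(BJ)/def2-SVP in the gas phase and the energies are given in electronic energy, unless something else is named; a barrier is counted from the reactant at its lowest located minimum.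

The level that keeps the basis set of the geometry's own level comes up first. Set against B3LYP-D3(BJ)/def2-SVP, PBE0-D3(BJ)/def2-SVP//B3LYP-D3(BJ)/def2-SVP raises the barrier, counted from the reactant at its lowest located minimum, by 7.1 kcal/mol, both in electronic energy in the gas phase. Then comes the level that has another basis set as well. Set against B3LYP-D3(BJ)/def2-SVP, ωB97X-D/6-311+G(d,p)//B3LYP-D3(BJ)/def2-SVP raises the barrier, counted from the reactant at its lowest located minimum, by 3.5 kcal/mol, both in electronic energy in the gas phase.

Now the barriers themselves, in the same order. The barrier in electronic energy above the reactant at its lowest located minimum in the gas phase, always with the saddle point and the minima on both sides as optimised at B3LYP-D3(BJ)/def2-SVP, comes to 56.9 kcal/mol at B3LYP-D3(BJ)/def2-SVP, 64.1 kcal/mol at PBE0-D3(BJ)/def2-SVP and 60.4 kcal/mol at ωB97X-D/6-311+G(d,p).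

For the step as a whole, the diene `C=C(Cl)C(=C)c1cccc(OC)c1` and carbon monoxide `[C-]#[O+]` stand against the ketone `COc1cccc(C2=C(Cl)CC(=O)C2)c1`. The geometry's own level assigns this step a 33.0 kcal/mol reaction energy in electronic energy between the separate, relaxed molecules of the two sides at B3LYP-D3(BJ)/def2-SVP in the gas phase. In the order used above, the next value is a 43.2 kcal/mol reaction energy in electronic energy between the separate, relaxed molecules of the two sides at PBE0-D3(BJ)/def2-SVP//B3LYP-D3(BJ)/def2-SVP in the gas phase. The third value is a 30.0 kcal/mol reaction energy in electronic energy between the separate, relaxed molecules of the two sides at ωB97X-D/6-311+G(d,p)//B3LYP-D3(BJ)/def2-SVP in the gas phase.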